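At the reactant end of the path lies the bicyclic lactone `CS[C:7]1=[CH:11][C@@H:3]2[C:6](=O)[O:9][C@H:4]1[CH:8]=[C:5]2c1ccccc1`. Two bridgehead carbons, C3 and C4, each bearing one hydrogen, are linked by three bridges of two atoms. One bridge runs through C11 and C7, which share a double bond, and C7 carries the methylthio group. A second runs through C5 and C8, which also share a double bond, and C5 carries the phenyl ring. The third is the lactone unit: C3 is bonded to the carbonyl carbon C6, C4 to the ring oxygen O9, and C6 is bonded to O9.

Read from the structures, the change is this: `CS[C:7]1=[CH:11][C@@H:3]2[C:6](=O)[O:9][C@H:4]1[CH:8]=[C:5]2c1ccccc1>>O=[C:6]=[O:9].CS[c:7]1[cH:4][cH:8][c:5](-c2ccccc2)[cH:3][cH:11]1`. The step drawn here, read from left to right, is a retro-Diels-Alder loss of carbon dioxide from the bicyclic adduct of a 2-pyrone and an alkyne. Two bonds break, C3-C6 and C4-O9. C6 and O9 stay joined and leave with the carbonyl oxygen as carbon dioxide, `O=C=O`. The six carbons C3, C11, C7, C4, C8 and C5 remain as the ring of the arene `CS[c:7]1[cH:4][cH:8][c:5](-c2ccccc2)[cH:3][cH:11]1`, with the methylthio group on C7 and the phenyl ring on C5, at opposite corners. The drawing leaves open where the transition state lies and in what sequence the two bonds change.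

For the path, unless something else is named, an energy here is an electronic energy at B3LYP-D3(BJ)/def2-SVP in the gas phase, and a barrier is counted from the minimum at the reactant end of the path; the bond orders are of Wiberg's kind, in the IAO basis. Attention goes to C3-C6 and C4-O9: at 2% of the stretch of the path in which the bonds change the electronic energy at B3LYP-D3(BJ)/def2-SVP in the gas phase is 4.2 kcal/mol above the minimum at the reactant end of the path, with C3-C6 at 1.56 Å (bond order 0.88), C4-O9 at 1.58 Å (0.81). Where on the path does the transition state lie? The transition state comes at 35% of the stretch of the path in which the bonds change. C3-C6 and C4-O9 are the bonds to read at that saddle point: at 35% of the stretch of the path in which the bonds change the electronic energy at B3LYP-D3(BJ)/def2-SVP in the gas phase is 13.7 kcal/mol above the minimum at the reactant end of the path, with C3-C6 at 1.71 Å (bond order 0.68), C4-O9 at 1.94 Å (0.45). For the climb to this saddle point the calculation gives a barrier of 13.7 kcal/mol in electronic energy above the minimum at the reactant end of the path at B3LYP-D3(BJ)/def2-SVP in the gas phase. Beside it stands a barrier of 18.5 kcal/mol in electronic energy above the minimum at the reactant end of the path at ωB97M-V/def2-TZVP//B3LYP-D3(BJ)/def2-SVP in the gas phase.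

How far have the two breaking bonds come at the saddle point, by their bond orders? The two breaking bonds have made 37% of their change in bond order at the transition state, on average: by that measure (under 40% early, over 60% late) it is early; where it lies on the way, in per cent of the stretch, is another measure. Which of the two has come further at the transition state? At the transition state, C3-C6 is less advanced than C4-O9. Do C4-O9 and C3-C6 change together or one after the other? Along the path C4-O9 changes before C3-C6. C4-O9 is half changed at 35% of the stretch of the path in which the bonds change, and C3-C6 is half changed at 53% of that stretch. The path runs in one stage.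

Finally, the point at 35% of the stretch of the path in which the bonds change is not the path's end: its energy stands 65.7 kcal/mol above the minimum at the product end of the path. The step carries a -52.0 kcal/mol reaction energy in electronic energy between the minima at the two ends of the path at B3LYP-D3(BJ)/def2-SVP in the gas phase.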